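`C[N:7]=[O:1].N=[C:3]=[O:2]`

Let us draw the ring in which the bonds change: N7, O1, C3 and O2, four atoms closed up at the saddle point. We get there by laying `C[N:7]=[O:1]` alongside `N=[C:3]=[O:2]`. N7 carries a methyl group and is doubly bonded to O1. C3 sits in the middle of a cumulated chain, doubly bonded to O2 on one side and to an imine nitrogen on the other. To reach `C[n:7]1[o:2][c:3](=N)[o:1]1`, two bonds form: N7-O2 is a new bond, and O1-C3 is a new bond. Within the partners, N7-O1 drops to a single bond and C3-O2 drops to a single bond. The imine nitrogen on C3 and the methyl group on N7 stay outside the ring and keep their bonds as drawn.

So we have four heavy atoms, three of them heteroatoms, trading two double bonds for four single ones. How high is the saddle point above the two free molecules? And how far does that number depend on the level at which we ask for it?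

We need a convention before we write any energy on the board: energies are given in electronic energy at B3LYP-D3(BJ)/def2-SVP in the gas phase, unless something else is named, and a barrier is counted from the separated molecules. All stationary points come from that one optimisation, and every other level is a single point on them. For the geometry's own level, the calculation gives a 55.4 kcal/mol barrier in electronic energy above the separated molecules at B3LYP-D3(BJ)/def2-SVP in the gas phase.

Two other levels remain on our board. We write down a 62.9 kcal/mol barrier in electronic energy above the separated molecules at M06-2X/def2-TZVP//B3LYP-D3(BJ)/def2-SVP in the gas phase. Against our starting value, going from B3LYP-D3(BJ)/def2-SVP to M06-2X/def2-TZVP//B3LYP-D3(BJ)/def2-SVP, in electronic energy in the gas phase, raises the barrier, counted from the separated molecules, by 7.4 kcal/mol.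

Then the third level, for which we find a 60.1 kcal/mol barrier in electronic energy above the separated molecules at ωB97M-V/def2-TZVP//B3LYP-D3(BJ)/def2-SVP in the gas phase. Here, going from B3LYP-D3(BJ)/def2-SVP to ωB97M-V/def2-TZVP//B3LYP-D3(BJ)/def2-SVP, in electronic energy in the gas phase, raises the barrier, counted from the separated molecules, by 4.7 kcal/mol.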